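We have two carbon-carbon bonds to make and two ring bonds to break in `CCO[c:7]1nc[cH:4][n:3][n:8]1.Fc1ccccc1[C:1]#[CH:9]>>CCO[c:7]1nc[cH:4][c:1](-c2ccccc2F)[cH:9]1.[N:3]#[N:8]`: C7-C9 and C4-C1 form, C7-N8 and N3-C4 break. Let us read the board slowly. C7 is the ring carbon that carries the ethoxy group, and C4 is the ring carbon bonded to N3. N3 and N8 are neighbours in that six-membered ring, and they leave as dinitrogen. On the other partner, C1 carries the fluorophenyl ring and C9 carries the alkyne's hydrogen. The new six-membered ring has the ethoxy group on C7 and the fluorophenyl ring on C1, with C9 between them.

The step drawn here, read from left to right, is a Diels-Alder reaction of a triazine or pyridazine with an alkyne in which dinitrogen leaves in the same kinetic step. From the saddle point the path followed at this level leads down to the aromatic ring and dinitrogen and passes the bicyclic adduct's geometry without stopping at a minimum.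

We work with one set of structures: the saddle point and the minima on both sides are optimised at B3LYP-D3(BJ)/def2-SVP, and every other level we quote is a single point on those structures. So what is open? How high does this saddle point lie above the two molecules? How much energy separates the two sides of the equation? And how far do those two numbers differ from level to level?

For the energies, unless something else is named, barriers are counted from the separated molecules and given in electronic energy, in the gas phase, at B3LYP-D3(BJ)/def2-SVP. For the alkyne meeting the ring, the calculation arrives at a 22.8 kcal/mol barrier above the separated molecules, in electronic energy at B3LYP-D3(BJ)/def2-SVP in the gas phase. Between the starting pair and the new ring with dinitrogen, it has a reaction energy of -97.2 kcal/mol between the separate, relaxed molecules of the two sides, in electronic energy at B3LYP-D3(BJ)/def2-SVP in the gas phase.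

Now we take the two single-point levels in turn, starting with M06-2X/def2-TZVP. The same saddle point now carries a 26.9 kcal/mol barrier above the separated molecules, in electronic energy at M06-2X/def2-TZVP//B3LYP-D3(BJ)/def2-SVP in the gas phase. From B3LYP-D3(BJ)/def2-SVP to M06-2X/def2-TZVP//B3LYP-D3(BJ)/def2-SVP the barrier, counted from the separated molecules, rises by 4.1 kcal/mol; both barriers are in electronic energy in the gas phase. For the two sides of the equation, we read a reaction energy of -98.4 kcal/mol between the separate, relaxed molecules of the two sides, in electronic energy at M06-2X/def2-TZVP//B3LYP-D3(BJ)/def2-SVP in the gas phase.

The second single-point level is ωB97X-D/def2-TZVP. On these structures the two sides of the equation stand at a reaction energy of -98.5 kcal/mol between the separate, relaxed molecules of the two sides, in electronic energy at ωB97X-D/def2-TZVP//B3LYP-D3(BJ)/def2-SVP in the gas phase. The saddle point here has a 29.3 kcal/mol barrier above the separated molecules, in electronic energy at ωB97X-D/def2-TZVP//B3LYP-D3(BJ)/def2-SVP in the gas phase. From B3LYP-D3(BJ)/def2-SVP to ωB97X-D/def2-TZVP//B3LYP-D3(BJ)/def2-SVP the barrier, counted from the separated molecules, rises by 6.5 kcal/mol; both barriers are in electronic energy in the gas phase.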